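Look at the reaction as drawn and ask what sits on the reacting atoms: `Clc1cccc(/[CH:8]=[S+:9]/[O-:3])c1.FC(F)(F)[C:4]#[CH:6]>>FC(F)(F)[C:4]1=[CH:6][C@H:8](c2cccc(Cl)c2)[S:9][O:3]1`. You see an aryl ring with chlorine at the meta position attached to C8, and a trifluoromethyl group attached to C4. The step drawn here, read from left to right, is a 1,3-dipolar cycloaddition of a sulfine (a thiocarbonyl oxide) to an alkyne. This sulfine has two forms, and this step starts from the one with the larger group on carbon across from the oxygen; its barrier and reaction energy count from that form alone.

What does the sulfine look like around its reacting atoms? C8 carries the aryl ring and one hydrogen, and it is double-bonded to S9. S9 bears a formal positive charge, and O3, bonded to S9, bears a formal negative charge. And the alkyne? It is terminal: C6 carries a hydrogen, C4 carries the trifluoromethyl group, and C6-C4 is a triple bond.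

Which new bonds do you have to draw? There are two. C8-C6 forms between the carbon of the sulfine and the hydrogen-bearing carbon of the alkyne. O3-C4 forms between the oxygen and the carbon with the trifluoromethyl group. What happens to the multiple bonds? C8-S9 drops to a single bond, and C6-C4 is a double bond in the product. Where do you end up? You end up with a ring of five atoms, made up of C4, C6, C8, S9 and O3, and the formal charges are gone. In that product C8 is a stereocentre, drawn with one configuration.

The barriers told here are electronic energies, all at B3LYP-D3(BJ)/def2-SVP; a solvent model enters by single points alone, on the geometries optimised in the gas phase; as its zero a barrier has the separated molecules. From the gas phase to a conductor-like polarizable continuum model of acetonitrile this step's barrier goes from 8.3 kcal/mol to 9.8 kcal/mol; the shift with the change of medium is +1.5 kcal/mol. With 695 steps of this class counted, the same change of medium shifts the barrier by +3.1 kcal/mol in the median, and by +1.5 kcal/mol to +4.2 kcal/mol in eight of ten; this step, itself counted, lies at the lower edge of that span. Where a further step of this class comes in, add 3.1 kcal/mol to the value in the gas phase, and the result estimates that step's barrier in the conductor-like model of acetonitrile, plus or minus 1.6 kcal/mol, the farthest that the span runs from its median; such a margin leaves the continuum model's own error aside; with 1.6 kcal/mol of margin on 3.1 kcal/mol, eight cases of ten share the sign of the shift, while its size runs from +1.5 kcal/mol to +4.2 kcal/mol. On the present step 8.3 kcal/mol plus 3.1 kcal/mol comes out at 11.4 kcal/mol; in the conductor-like model of acetonitrile the calculation finds 9.8 kcal/mol, and that leaves 1.6 kcal/mol, inside the margin; without the 3.1 kcal/mol of the rule the gap is 1.5 kcal/mol, the smaller of the two: here the 3.1 kcal/mol takes the estimate further off. The def2-SVP basis is too small for the bonds of oxidised sulfur. This step's gas-phase barrier is better taken from ωB97M-V/def2-TZVP, which on the same geometries gives 17.1 kcal/mol.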